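Hydroxyl groups sit on both ends of the carbon-carbon double bond of `C/[C:7](O)=[C:5](/N)O`: C7 also carries a methyl group, and C5 an amino group. The other molecule is the aldehyde `C[CH:2]=O`, whose carbonyl carbon C2 carries a methyl group and the hydrogen H2. The reaction as drawn is `C[CH:2]=O.C/[C:7](O)=[C:5](/N)O>>C[C:2](=O)[C@@:5](N)(O)[C@H:7](C)O`. The bonds that change in this step: a carbon-carbon bond forms, a carbon-hydrogen bond forms, a carbon-hydrogen bond breaks and a carbon-carbon double bond becomes a single bond; the members of its class, steps that start from two molecules, drawn from a public data set and recomputed here, share this pattern. The class takes in which changing bonds share an atom and leaves out all else in a structure; in size the members go up to 10 non-hydrogen atoms. The aldehyde hydrogen H2 leaves C2 and ends up on C7, so C2-H2 breaks and C7-H2 forms. The aldehyde carbon C2 attaches to C5 in the same step: C5-C2 forms, and C5-C7 drops to a single bond. At the saddle point the reacting atoms C2, H2, C7 and C5 form a ring of four atoms. In the product, C2 is a ketone carbon bearing its methyl group, its oxygen and C5; C5 now bears a hydroxyl group, an amino group, C2 and C7; and C7 bears a hydroxyl group, a methyl group, the former H2 and C5. C5 and C7 are drawn as stereocentres, each with a set configuration. Gas phase, electronic energies, barriers from the separated molecules; the geometries come from B3LYP-D3(BJ)/def2-SVP. The barrier of this step: 27.3 kcal/mol at B3LYP-D3(BJ)/def2-SVP; 32.1 kcal/mol at ωB97M-V/def2-TZVP; the move, +4.8 kcal/mol. The 86 steps of its class computed alike show +3.6 kcal/mol in the median for that change, eight of ten between +1.1 kcal/mol and +5.8 kcal/mol: this step lies inside that span. The rule to carry over to a next step of this class computed alike: barrier at B3LYP-D3(BJ)/def2-SVP plus the class's median gives the barrier at ωB97M-V/def2-TZVP, within 2.5 kcal/mol for eight of ten or more of the steps counted. This step's own barriers, 27.3 kcal/mol at B3LYP-D3(BJ)/def2-SVP and 32.1 kcal/mol at ωB97M-V/def2-TZVP, differ by 4.8 kcal/mol; the sum with the median, 30.9 kcal/mol, is 1.2 kcal/mol off, within the allowance. This step is itself among the 86 steps counted.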